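At the reactant end of the path there are two partners, with every bond still as drawn: `N#CC[C:3](CC#N)=[S+:1][O-:5].C[C:2]#[C:7]c1ncco1>>C[C:2]1=[C:7](c2ncco2)[C:3](CC#N)(CC#N)[S:1][O:5]1`. As drawn, from left to right, this step is a 1,3-dipolar cycloaddition of a sulfine (a thiocarbonyl oxide) to an alkyne.

What can be read off these structures alone? In the partner on the left, C3 carries two cyanomethyl groups and is double-bonded to S1. S1 bears a formal positive charge and is bonded to O5, which bears a formal negative charge. In the partner on the right, C2 and C7 are joined by a triple bond. C2 carries a methyl group, and C7 carries a five-membered ring with one nitrogen and one oxygen in it. The drawn product, `C[C:2]1=[C:7](c2ncco2)[C:3](CC#N)(CC#N)[S:1][O:5]1`, holds a five-membered ring made of C2, C7, C3, S1 and O5, and C3 still carries both cyanomethyl groups.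

Now compare the two sides atom by atom. Two bonds form, C3-C7 and O5-C2. C3-S1 drops to a single bond, and C7-C2 drops to a double bond. S1-O5 is drawn as a single bond on both sides.

That much is bookkeeping, and it leaves the real matters open. Where along the path does the transition state lie? How high is it? Do C3-C7 and O5-C2 change together, or one after the other? Only numbers can settle these.

A sceptic asks for the terms of reference ahead of any number. What follows is electronic energy at B3LYP-D3(BJ)/def2-SVP in the gas phase wherever nothing else is named, with each barrier counted from the complex of the two partners. For the bonds, one more term is needed: bond orders are Wiberg bond orders in the IAO basis.

The evidence lies in the stretch of the path where the bonds change. What is there to inspect? Two pairs of atoms, C3 with C7 and O5 with C2, the pairs that the new bonds join. At any point on the stretch, three things have to be known: the distance within each pair, its bond order, and the energy. 25% into the stretch of the path in which the bonds change, the electronic energy at B3LYP-D3(BJ)/def2-SVP in the gas phase stands at 19.1 kcal/mol above the complex of the two partners; C3-C7 is 2.49 Å long (bond order 0.16), O5-C2 is 2.24 Å long (0.18).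

The next thing to establish is the summit itself. Where does it stand? The transition state lies at 37% of the stretch of the path in which the bonds change. And how do the bond changes place it? Judged by how far the bond changes have come, the transition state is early. How high is that summit? In the calculation, the climb to it comes out as a barrier of 20.8 kcal/mol in electronic energy above the complex of the two partners at B3LYP-D3(BJ)/def2-SVP in the gas phase. A check on that height gives a barrier of 26.9 kcal/mol in electronic energy above the complex of the two partners at ωB97M-V/def2-TZVP//B3LYP-D3(BJ)/def2-SVP in the gas phase.

Order is a separate question, and it needs one measure, taken the same way for each new bond. C3-C7 reaches half of its change at 51% of the stretch of the path in which the bonds change, and O5-C2 reaches half of its change at 52% of that stretch. Does the path break into parts, or is it one run? The path runs in one stage.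

What remains to inspect is the same pair of distances on the far side of the transition state. What do C3-C7 and O5-C2 look like there, and where does the energy stand? 77% into the stretch of the path in which the bonds change, the electronic energy at B3LYP-D3(BJ)/def2-SVP in the gas phase stands at 10.3 kcal/mol below the complex of the two partners; C3-C7 is 1.91 Å long (bond order 0.81), O5-C2 is 1.55 Å long (0.90). The point at 77% of that stretch is not the path's end: its energy stands 43.4 kcal/mol above the minimum at the product end of the path. The calculation gives a reaction energy in electronic energy between the minima at the two ends of the path at B3LYP-D3(BJ)/def2-SVP in the gas phase that comes to -53.7 kcal/mol. Oxidised sulfur needs a larger basis than def2-SVP. This step's reaction energy is better taken from ωB97M-V/def2-TZVP, which on the same geometries gives -48.0 kcal/mol.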